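`C1[C@H]2O[C@H]2[C@H:9]1[OH:3]`

The bonds H3-H9, C9-H9, O3-H3 and O3-C9 are the ones to be made, broken or changed in order in `C1[C@H]2O[C@H]2[C@H:9]1[OH:3]>>[H][H].C1[C@H]2O[C@H]2[C:9]1=[O:3]`. In this step, as in every member of its class, a hydrogen-hydrogen bond forms, a carbon-hydrogen bond breaks, a hydrogen-oxygen bond breaks and a carbon-oxygen single bond becomes a double bond; the members are steps that start from one molecule, all from two public data sets and recomputed here. For the class it counts which bonds change and which of them share an atom, nothing else in the molecule; no member has more than 9 non-hydrogen atoms.

What is the reactant? It is a single neutral molecule of four carbons and two oxygens. The four carbons make up a four-membered ring. Two neighbouring ring carbons share an oxygen atom, which closes a three-membered epoxide ring.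

Where do the reacting atoms sit? C9 is the ring carbon between one epoxide carbon and the methylene carbon. It bears H9 and the hydroxyl oxygen O3, and O3 bears H3. With four different neighbours, C9 is drawn as a stereocentre.

What happens to the two hydrogens? H3 and H9 stand on the neighbouring atoms O3 and C9. C9-H9 breaks, O3-H3 breaks, and H3-H9 forms, which gives one hydrogen molecule. At the saddle point H3, H9, C9 and O3 form a ring of four atoms.

What is new in the other product? O3-C9 rises to a double bond. The product is a ketone: C9 bears O3 and its two ring carbons and is no longer a stereocentre, and O3 bears no hydrogen.

One level throughout, B3LYP-D3(BJ)/def2-SVP, geometries and harmonic frequencies included; 298.15 K, an ideal gas at 1 atm; in this class one molecule passes through the saddle point; each barrier is taken from the minimum at the reactant end of the path. To the electronic barrier are added the changes in zero-point energy and thermal enthalpy and the entropy term, which is minus the temperature times the change in entropy. The electronic barrier of this step, 87.6 kcal/mol, becomes 81.8 kcal/mol in free energy: the correction amounts to -5.8 kcal/mol. Among 102 steps of this class the correction runs from -6.9 kcal/mol to -5.4 kcal/mol in four cases of five, with -5.9 kcal/mol as its median; the step told here lies inside that range. With only the electronic barrier of a further step in hand: take off 5.9 kcal/mol, keep 1.0 kcal/mol as margin; at least four of five counted steps lay inside. Applied here the rule yields 81.7 kcal/mol, the calculation 81.8 kcal/mol; that leaves 0.1 kcal/mol, which is inside the margin.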